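`O=C1CC[N+:3](=[CH2:9])[N-:4]1.COC(=O)[CH:5]=[CH2:8]>>COC(=O)[C@@H:5]1[N:4]2C(=O)CC[N:3]2[CH2:9][CH2:8]1`

`O=C1CC[N+:3](=[CH2:9])[N-:4]1.C[CH:5]=[CH2:8]>>C[C@@H:5]1[N:4]2C(=O)CC[N:3]2[CH2:9][CH2:8]1`

Taken from left to right as drawn, each of the two reactions is a 1,3-dipolar cycloaddition of an azomethine imine to an alkene.

The single change: C5 bears a methoxycarbonyl group in the methoxycarbonyl member and a methyl group in the methyl member. Left-hand side, both members: two separate molecules. One is the azomethine imine, a five-membered ring made of a carbonyl carbon, two methylene carbons and the neighbouring nitrogens N3 and N4. N3 is drawn positive and carries the exocyclic methylene carbon C9 by a double bond; N4 is drawn negative and is bonded to the carbonyl carbon. The other molecule is the alkene, with C5 double-bonded to the terminal methylene carbon C8. Right-hand side: one neutral molecule, two five-membered rings sharing the two nitrogens. Two bonds form: C9-C8 and N4-C5. The new ring runs N3, C9, C8, C5, N4. C9-N3 drops to a single bond, and so does C8-C5; the formal charges on N3 and N4 are gone as well. Where the group stands: directly on C5, an atom whose bonds change, on both sides. On the left C5 is an alkene carbon; on the right it is a ring carbon bonded to N4 and C8.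

Reaction energies are ranked with their signs, the more negative being the lower, and not ranked at 1.0 kcal/mol or less apart; in the solvent model no structure is relaxed again: reactants and products stand as optimised in the gas phase; for both members the reaction energy is taken between the separate, relaxed molecules of the two sides, right-hand side less left-hand side; the reaction energies compared are electronic ones, from the single level B3LYP-D3(BJ)/def2-SVP. Taken in the gas phase, the reaction energy is -41.8 kcal/mol in the methoxycarbonyl member's case and -44.6 kcal/mol in the methyl member's; the difference comes to 2.8 kcal/mol, and the lower value belongs to the methyl member. The methoxycarbonyl member has a reaction energy of -34.8 kcal/mol in a conductor-like polarizable continuum model of acetonitrile, the methyl member one of -38.0 kcal/mol, so that the methyl member lies 3.2 kcal/mol lower. Run the methyl member's reaction forwards and the methoxycarbonyl member's backwards, on paper: the energy of that exchange is the methyl member's reaction energy less the methoxycarbonyl member's. From the gas phase to the conductor-like model of acetonitrile, +7.0 kcal/mol is the shift of the methoxycarbonyl member's reaction energy and +6.6 kcal/mol that of the methyl member's; the difference was -2.8 kcal/mol and becomes -3.2 kcal/mol: a change of 0.4 kcal/mol. For 288 counted pairs from 303 reactions of the class, one reaction energy shifts by 5.5 kcal/mol and a pair's difference by 0.8 kcal/mol (median sizes); in eight pairs out of ten the difference changes by 1.6 kcal/mol at most; ranking is possible in the gas phase for 200 pairs: in the conductor-like model of acetonitrile the ranking comes out the same in 165, opposite in 3, too close to call in 32; this pair is one of the pairs counted for the class. If a pair is a new one of this class, carry the difference in the gas phase over unchanged; eight times out of ten the difference in the conductor-like model of acetonitrile lies within 1.6 kcal/mol of that; the ranking is kept in 165 of 200 ranked pairs; for a single reaction energy the median shift is 5.5 kcal/mol: at least twice a difference's 0.8 kcal/mol; the accuracy of the continuum model is not what these counts test. This pair's own difference changes by 0.4 kcal/mol between the two settings, within the rule's 1.6 kcal/mol; the methyl member stays the lower member, in the gas phase and in the conductor-like model of acetonitrile.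

How often such an estimate holds was counted on some computed cases of the class; for further cases it may hold less often.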